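The forecaster had the two drawn molecules, the list of bonds that change, and the question; it had no geometry and no energy from any calculation. The reaction as drawn is `Br[c:1]1o[cH:8][cH:4][cH:6]1.N#C/[CH:7]=[CH:5]/Cl>>N#C[C@H:7]1[C@@H:8]2O[C@@:1](Br)([CH:6]=[CH:4]2)[C@@H:5]1Cl`. For names, partner A is `Br[c:1]1[cH:6][cH:4][cH:8]o1`, which bears C1, C4, C6 and C8, and partner B is `N#C/[CH:7]=[CH:5]/Cl`, which bears C5 and C7. Partner A is a five-membered ring with one oxygen, and its bromine stands on C1. Partner B is an alkene with a chlorine on C5 and a cyano group on C7. Two bonds form, C1-C5 and C8-C7, and the ring oxygen ends up as the bridge of a bicyclic product. Inside the old ring, C6-C4 rises to a double bond, while C1-C6 drops to a single bond and C4-C8 drops to a single bond. The alkene bond C5-C7 drops to a single bond too. The reacting atoms make a ring of six at the transition state, and the approach asked about is the endo one.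

The forecaster reasoned that the cyano group would pull electron density out of the alkene and that its pull would count most at the far carbon, C5. On that ground it expected C1-C5 to be the tighter of the two new contacts. The forecaster thought that the bromine on C1 and the chlorine on C5 would make this same contact harder to close and would stretch it. It expected the two effects to cancel in large part, so that C1-C5 would stay somewhat shorter than C8-C7. For the barrier, the forecaster argued that partner A should be a reluctant four-carbon partner, because it would have to give up the special stability of its ring. It thought that the two halogens would add to the cost and that the cyano group would take some of it back. The forecaster pictured a saddle point where that cost would be partly paid and the new bonds partly made.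

Now to the optimised saddle point, beginning with the contact at the bromine-bearing carbon. The structure has C1-C5 measuring 2.09 Å at the transition state. On this distance, the forecast of 2.18 Å for C1-C5 came out 0.09 Å too long, which counts as a hit. The other new contact, at the carbon next to the ring oxygen on one side and the cyano-bearing carbon on the other, appears as C8-C7 measuring 2.17 Å. The forecast of 2.30 Å for C8-C7 came out 0.13 Å too long, which counts as a hit. Set side by side, C8-C7 at the transition state, 2.17 Å, is longer than C1-C5, 2.09 Å. At the far end of the path the same two bonds settle as C1-C5 measuring 1.57 Å at the product end of the path and C8-C7 measuring 1.58 Å. The saddle point carries a single imaginary frequency of 521i cm-1, and the path runs in one stage.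

How far along are the bonds at that point? A word on the yardstick: the bond orders are of Wiberg's kind, in the IAO basis and the charges are IAO charges, at B3LYP-D3(BJ)/def2-SVP. By that yardstick C1-C5 has covered 49% of the way to its product bond order at the transition state, and C8-C7 has covered 43% of the way to its product bond order. Over both, the two forming bonds have made 46% of their change in bond order on average. As to where the saddle point lies between the two ends, the blind forecast that the transition state would be central holds: the transition state is central.

What remains is the height of the climb. For the convention, energies are given in electronic energy at ωB97M-V/def2-TZVP//B3LYP-D3(BJ)/def2-SVP in the gas phase, unless something else is named, and a barrier is counted from the separated molecules. It helps a bench chemist to see where the cost arises, and the calculation splits it between bending the partners and letting them interact: the 22.9 kcal/mol of electronic energy to distort partner A, the 17.9 kcal/mol of electronic energy to distort partner B and the electronic interaction energy of -22.7 kcal/mol between them add up to the barrier of 18.1 kcal/mol in electronic energy above the separated molecules at B3LYP-D3(BJ)/def2-SVP in the gas phase. Between the two partners, the electronic distortion energy of partner B at B3LYP-D3(BJ)/def2-SVP in the gas phase, 17.9 kcal/mol, is smaller than that of partner A, 22.9 kcal/mol. The product side comes out with a reaction energy of -15.1 kcal/mol in electronic energy between the separate, relaxed molecules of the two sides at ωB97M-V/def2-TZVP//B3LYP-D3(BJ)/def2-SVP in the gas phase. For the climb itself the calculation finds a 21.1 kcal/mol barrier in electronic energy above the separated molecules at ωB97M-V/def2-TZVP//B3LYP-D3(BJ)/def2-SVP in the gas phase. Against that value, the blind forecast of 21.0 kcal/mol for the barrier in electronic energy above the separated molecules at ωB97M-V/def2-TZVP//B3LYP-D3(BJ)/def2-SVP in the gas phase came out 0.1 kcal/mol too low, which counts as a hit.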